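Bonds to make in `CC(=O)[N-:9][N+:2](C)=[CH2:5].C[C:6]#[C:4]c1ccco1>>CC(=O)[N:9]1[N:2](C)[CH2:5][C:4](c2ccco2)=[C:6]1C`: C5-C4 and N9-C6 form, while C5-N2 drops to a single bond and C4-C6 drops to a double bond. As drawn, from left to right, this step is a 1,3-dipolar cycloaddition of an azomethine imine to an alkyne. The azomethine imine `[CH2:5]=[N+:2](C)[N-:9]C(C)=O` is a chain of three atoms: C5, N2 and N9. C5 is a bare methylene end with two hydrogens, double-bonded to N2. N2 carries a methyl group and the formal positive charge. N9 is bonded to N2, carries the formal negative charge and bears an acetyl group. The alkyne `C[C:6]#[C:4]c1ccco1` has its triple bond between C4 and C6. C6 bears a methyl group. C4 bears a furan ring, attached through the ring carbon next to the furan oxygen. The two ends of the chain are the atoms that bond to the alkyne: C5 pairs with C4, the carbon with the furan ring, and N9 pairs with C6, the carbon with the methyl group. The product `CC(=O)[N:9]1[C:6](C)=[C:4](c2ccco2)[CH2:5][N:2]1C` is a neutral five-membered ring holding N9, N2, C5, C4 and C6. The new ring double bond joins C4, with its furan, to C6, with its methyl group, and C5 is now a ring methylene between N2 and C4. Electronic energies in the gas phase, barriers from the separated molecules; both levels on geometries from B3LYP-D3(BJ)/def2-SVP. This step's barrier reads 16.0 kcal/mol at B3LYP/def2-SVP and 6.1 kcal/mol at B3LYP-D3(BJ)/def2-SVP, a move by -9.9 kcal/mol. In its class the 392 steps computed alike have a median move of -8.6 kcal/mol; eight of ten are found in the span from -10.1 kcal/mol to -7.3 kcal/mol: this step lies inside that span. The B3LYP-D3(BJ)/def2-SVP barrier of a next step computed alike is estimated from its B3LYP/def2-SVP barrier by adding the class's median, and 1.5 kcal/mol is the allowance: eight of ten or more of the steps counted came within the allowance. If nothing is added, this step's barrier at B3LYP/def2-SVP is 9.9 kcal/mol off the one at B3LYP-D3(BJ)/def2-SVP; once the median is added the distance is 1.3 kcal/mol (the sum: 7.4 kcal/mol): within the allowance. The 392 steps counted include this step.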